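Which bonds change when this chlorinated ring meets this alkyne, and what sits at each reacting atom?

Start with the groups drawn on and next to the reacting atoms in this step: `Cl[C:6]1=[CH:2]C[CH:9]=[CH:4]1.N#C[C:3]#[CH:5]>>N#C[C:3]1=[CH:5][C@@H:2]2C[C@H:9]1[CH:4]=[C:6]2Cl`. The step drawn here, read from left to right, is a Diels-Alder reaction with an alkyne as the dienophile.

The diene is `Cl[C:6]1=[CH:2]C[CH:9]=[CH:4]1`, a five-membered carbon ring. Its two double bonds are C2-C6 and C4-C9, and the single bond C6-C4 joins them. C2 and C9 are the two ends of the diene, and a methylene group links these ends within the ring. C6 and C4 are its two inner carbons. C6 carries the chlorine atom and stands next to C2. C2, C4 and C9 each carry one hydrogen.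

The dienophile is `[CH:5]#[C:3]C#N`. C3 and C5 are the two carbons of its carbon-carbon triple bond. C3 carries the cyano group, and C5 carries one hydrogen. The carbon-nitrogen triple bond of the cyano group stays as drawn in every structure, and so does the bond to chlorine.

Now read the changes. Two bonds form, one at each end of the diene. C2-C5 forms between the end beside the chlorine-bearing carbon and the hydrogen-bearing alkyne carbon. C9-C3 forms between the remaining end and the cyano-bearing alkyne carbon. Within the diene, C2-C6 drops to a single bond, C4-C9 drops to a single bond, and C6-C4 rises to a double bond. C5-C3 is a triple bond in the alkyne and a double bond in the product. At the saddle point the reacting atoms C2, C6, C4, C9, C3 and C5 form a ring of six atoms.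

New in the product `N#C[C:3]1=[CH:5][C@@H:2]2C[C@H:9]1[CH:4]=[C:6]2Cl` is a bridged bicyclic skeleton. C2 and C9 are its bridgeheads, each bearing one hydrogen, and the methylene group is one bridge between them. A second bridge is the double bond between C3, with the cyano group, and C5, with its hydrogen. The third is the double bond between C6, with the chlorine atom, and C4, with its hydrogen.

In this class two molecules meet at the saddle point; level, geometries and harmonic frequencies: B3LYP-D3(BJ)/def2-SVP; ideal gases, 298.15 K, 1 atm each; barriers count from the separated molecules. The Gibbs free energy of activation is the electronic barrier plus the changes in zero-point energy and thermal enthalpy, plus the entropy term, which is minus the temperature times the change in entropy. A correction of +12.0 kcal/mol leads from 9.9 kcal/mol in electronic energy to 21.9 kcal/mol in free energy. By itself the entropy term is +11.4 kcal/mol: two molecules that moved freely are one unit at the saddle point, and that motion is now vibration. Over 78 counted reactions of the class: a median of +12.2 kcal/mol, +11.3 kcal/mol to +12.6 kcal/mol for four in five; here it lies inside that range. A margin of 0.9 kcal/mol around the electronic barrier plus 12.2 kcal/mol took in at least four in five of these reactions: keep it for a further reaction. Here: 22.1 kcal/mol by the sum, 21.9 kcal/mol by the calculation: 0.2 kcal/mol apart, inside the margin.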